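Look at `c1ccc([C:5]2=[N:3][C@H:4](c3ccoc3)[CH2:7]2)cc1>>c1ccc([C:5](/[N:3]=[CH:4]/c2ccoc2)=[CH2:7])cc1` and name the bonds: C7-C4 has to break, and no bond has to be made between atoms that were apart. Now read the rest of the ring. C5-N3 is drawn double on the left and drops to a single bond on the right. N3-C4 rises to a double bond, and C7-C5 rises to a double bond as well. The step drawn here, read from left to right, is a four-electron ring opening of a 1-azetine.

What sits on these atoms? C5 carries a phenyl group, C4 carries one hydrogen and a furan ring, and C7 is a methylene carbon. The nitrogen-containing ring of the reactant has four atoms, and in the product that ring is gone, leaving an open chain with a methylene end.

So what do you want to know? How long is the breaking bond at the saddle point? How far have the other ring bonds moved by then? Does either carbon of the breaking bond collect charge? And how high is the climb?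

Take the length. The optimised structures have C7-C4 measuring 1.57 Å at the reactant end of the path and C7-C4 measuring 2.10 Å at the transition state. Charges are IAO charges and bond orders are Wiberg bond orders in the IAO basis, at B3LYP-D3(BJ)/def2-SVP. How far has that bond gone in terms of its order? C7-C4 stands at 45% of its change in bond order at the transition state, with C7-C4 with a bond order of 0.55. And the other ring bonds? The saddle point shows C7-C5 with a bond order of 1.27, N3-C4 with a bond order of 1.26 and C5-N3 with a bond order of 1.53.

Where does that place the saddle point between reactant and product? The transition state is central. Does the path have one stage or several? Along the path the bonds change in one stage.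

Now the charges on the two carbons of the breaking bond. The calculation starts them with -0.29 e on C7 at the reactant end of the path and 0.02 e on C4. At the saddle point you read -0.36 e on C7 at the transition state and 0.04 e on C4.

That leaves the energy. For all the heights here, what follows is electronic energy with zero-point energy at ωB97M-V/def2-TZVP on geometries from B3LYP-D3(BJ)/def2-SVP in the gas phase wherever nothing else is named, with each barrier counted from the reactant at its lowest located minimum. How high is the climb, then? The calculation gives a barrier in electronic energy with zero-point energy above the reactant at its lowest located minimum at ωB97M-V/def2-TZVP//B3LYP-D3(BJ)/def2-SVP in the gas phase that comes to 29.6 kcal/mol. What happens with a continuum solvent around the molecule? Going from the gas phase to the SMD (solvation model based on density) continuum model of acetonitrile at B3LYP-D3(BJ)/def2-SVP, in electronic energy, raises the barrier, counted from the reactant at its lowest located minimum, by 1.1 kcal/mol. And where does the step end? You arrive at a reaction energy in electronic energy with zero-point energy between the separate, relaxed molecules of the two sides at ωB97M-V/def2-TZVP//B3LYP-D3(BJ)/def2-SVP in the gas phase that comes to -2.6 kcal/mol.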